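How does a methoxy group change places with a ring carbon when a four-membered ring becomes a three-membered one? Let us draw it. On the left we have `C[O:9][C:1]1(O)C[CH2:4][CH2:3]1`, on the right `C[O:9][CH2:3][C:1]1(O)C[CH2:4]1`.

We read the reactant. C1 is a ring carbon of a cyclobutane, and it bears both a hydroxyl group and the methoxy oxygen O9. C3 is a ring methylene bonded to C1 and to C4; C4 is the methylene opposite C1 in the ring. In the product C3 stands outside the ring, bonded to C1 and to O9, and C1 sits in a cyclopropane with C4 and the untouched methylene.

We count four changes. C1-O9 breaks and C3-O9 forms, so the oxygen goes from C1 to its neighbour C3. C3-C4 breaks and C1-C4 forms, so C4 goes from C3 to C1. The bond between C1 and C3 stays on both sides. The two migrating atoms swap across it, and C1, C3, C4 and O9 make up the four-atom ring of reacting atoms.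

What do we want to know about the saddle point? How long are the four bonds there, and how far has each come?

For the geometry, the calculation gives lengths of 2.03 Å for C1-C4 and 2.12 Å for C3-O9 and 2.30 Å for C3-C4 and 2.10 Å for C1-O9 at the transition state.

A word on terms: by bond order is meant the Wiberg bond order in the IAO basis, by charge the IAO charge, at B3LYP-D3(BJ)/def2-SVP on the data set's geometries. Now we take the two forming bonds side by side: the bond order of C1-C4 at the transition state, 0.26, and that of C3-O9, 0.30, are about the same, and at the transition state, C3-O9 and C1-C4 are about equally far along. For the breaking bonds we have C3-C4 has made 62% of its change in bond order at the transition state, and C1-O9 has made 76% of its change in bond order. How do breaking and forming compare at each migrating atom? At the oxygen, at the transition state, C3-O9 is less advanced than C1-O9. At the carbon, at the transition state, C1-C4 is less advanced than C3-C4.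

Where does the charge sit while O9 is held by two weak bonds? The calculation puts O9 with a charge of -0.59 e at the transition state and C1 with a charge of 0.36 e.

Does this picture look like the left side of the board or the right? Averaged over the bonds, the four forming and breaking bonds have made 48% of their change in bond order on average, and the transition state is central.

Now we ask what it costs. On conventions: what follows is electronic energy at B3LYP-D3/TZVP in the gas phase wherever nothing else is named, with each barrier counted from the reactant as the data set optimised it on its own. The saddle point and the energies, at B3LYP-D3/TZVP, come from the RGD1 data set, which assigned the saddle point to this reaction with a trained classifier and reports no path followed from it at a DFT level; ours, on the data set's geometries, are the bond orders and charges, at B3LYP-D3(BJ)/def2-SVP. How high is the climb? The calculation gives a barrier in electronic energy at B3LYP-D3/TZVP in the gas phase (above the reactant as the data set optimised it on its own) that comes to 87.7 kcal/mol. How do the two rings compare? We find a reaction energy in electronic energy at B3LYP-D3/TZVP in the gas phase (between the molecules of the two sides, each as the data set optimised it on its own) that comes to 7.9 kcal/mol. And for the way back, the calculation gives a reverse barrier of 79.9 kcal/mol in electronic energy at B3LYP-D3/TZVP in the gas phase (above the product as the data set optimised it on its own).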